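Let us put the partners on the board and look at what sits where. Here is one member drawn in full, the dimethoxymethyl one, with its reacting atoms labelled: `CC[CH:2]=[N+:1]=[N-:7].COC(OC)[C:6]#[CH:3]>>CC[C@@H:2]1[N:1]=[N:7][C:6](C(OC)OC)=[CH:3]1`. On the diazo side, `CC[CH:2]=[N+:1]=[N-:7]`, the carbon C2 carries an ethyl group and one hydrogen, and it is bonded to N1, which is bonded in turn to N7, the end nitrogen. On the alkyne side, `COC(OC)[C:6]#[CH:3]`, a hydrogen stands on C3 and the group we vary stands on C6. The diazo partner is the same in all four members. Only the alkyne changes, and only in what C6 carries.

What do the four share? Two bonds form, C2-C3 and N7-C6, and they close a ring through C2, N1, N7, C6 and C3. In every member the reacting atoms form a ring of five atoms at the transition state. In the drawn product C2-N1 drops to a single bond, C3-C6 is a double bond, and C3 still bears its hydrogen.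

Now the group that varies. It is bonded directly to C6, the alkyne carbon that takes up N7, and it stays off C3, the carbon that takes up C2. In all four members the atom bonded to C6 is a carbon that itself carries two atoms other than carbon or hydrogen. In the dimethoxymethyl group these are two oxygens, each with a methyl group, and that carbon also has a hydrogen. In the 1,3-dioxolan-2-yl group the two oxygens are tied by a two-carbon bridge into a five-membered ring, again with a hydrogen on that carbon. The difluoromethyl group carries two fluorines and a hydrogen. The oxazol-2-yl group stands apart as drawn: its carbon has no hydrogen and lies between the oxygen and the nitrogen of a five-membered ring with two double bonds. We can sort them, then: two members with a pair of oxygens on that carbon, one with a pair of fluorines, one with oxygen and nitrogen in a ring.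

That leaves our questions open. How high is the climb in each member? Which of the two new bonds has come further at the transition state? And what changes from member to member along with the climb?

We agree on one convention for all the energies: unless the sentence names something else, read every energy as electronic energy at ωB97M-V/def2-TZVP on geometries from B3LYP-D3(BJ)/def2-SVP in the gas phase and every barrier as measured from the complex of the two partners. Starting with the fluorines, the lowest barrier in electronic energy above the complex of the two partners at ωB97M-V/def2-TZVP//B3LYP-D3(BJ)/def2-SVP in the gas phase in the series is 13.8 kcal/mol, for the difluoromethyl member. Setting the two groups with rings side by side, the barrier in electronic energy above the complex of the two partners at ωB97M-V/def2-TZVP//B3LYP-D3(BJ)/def2-SVP in the gas phase for the 1,3-dioxolan-2-yl member, 16.3 kcal/mol, is higher than that for the oxazol-2-yl member, 15.0 kcal/mol. The group with two open methoxy arms remains, and there we arrive at a barrier of 17.3 kcal/mol in electronic energy above the complex of the two partners at ωB97M-V/def2-TZVP//B3LYP-D3(BJ)/def2-SVP in the gas phase for the dimethoxymethyl member. Across the series we note a range of 3.5 kcal/mol between the lowest and the highest value of the barrier in electronic energy above the complex of the two partners at ωB97M-V/def2-TZVP//B3LYP-D3(BJ)/def2-SVP in the gas phase in the series.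

How far have the new bonds come at the saddle point? For this we need a second convention: by bond order is meant the Wiberg bond order in the IAO basis, at B3LYP-D3(BJ)/def2-SVP. The transition state is early in all four members. Take the oxazol-2-yl member on its own: C2-C3 has covered 32% of the way to its product bond order at the transition state of the oxazol-2-yl member, and N7-C6 has covered 16% of the way to its product bond order. For that member, C2-C3 is further along than N7-C6 at the transition state of the oxazol-2-yl member. Now the dimethoxymethyl member: C2-C3 has covered 29% of the way to its product bond order at the transition state of the dimethoxymethyl member, and N7-C6 has covered 20% of the way to its product bond order.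

What about the distance between N7 and C6 across all four? In rising order of the length of N7-C6 at the transition state: the dimethoxymethyl member, 2.37 Å, and the 1,3-dioxolan-2-yl member, 2.38 Å, and the difluoromethyl member, 2.40 Å, about the same; the oxazol-2-yl member, 2.54 Å.

How evenly do the two new bonds change? In rising order of the synchronicity at the transition state: the oxazol-2-yl member, 0.66; the difluoromethyl member, 0.78, and the 1,3-dioxolan-2-yl member, 0.82, and the dimethoxymethyl member, 0.82, about the same.

Now the reaction energies. With the two open methoxy arms on the board, the calculation arrives at a reaction energy for the dimethoxymethyl member of -54.5 kcal/mol in electronic energy between the minima at the two ends of the path at ωB97M-V/def2-TZVP//B3LYP-D3(BJ)/def2-SVP in the gas phase. Tying the oxygens into a ring brings us to a reaction energy for the 1,3-dioxolan-2-yl member of -57.4 kcal/mol in electronic energy between the minima at the two ends of the path at ωB97M-V/def2-TZVP//B3LYP-D3(BJ)/def2-SVP in the gas phase. Oxygen and nitrogen in the ring give a reaction energy for the oxazol-2-yl member of -57.9 kcal/mol in electronic energy between the minima at the two ends of the path at ωB97M-V/def2-TZVP//B3LYP-D3(BJ)/def2-SVP in the gas phase. The pair of fluorines gives a reaction energy for the difluoromethyl member of -58.8 kcal/mol in electronic energy between the minima at the two ends of the path at ωB97M-V/def2-TZVP//B3LYP-D3(BJ)/def2-SVP in the gas phase.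

Does the reaction energy go along with the barrier here?

Among the four members, in every pair that differs in both, the lower barrier in electronic energy above the complex of the two partners at ωB97M-V/def2-TZVP//B3LYP-D3(BJ)/def2-SVP in the gas phase goes with the lower reaction energy between the minima at the two ends of the path; in two further pairs the barrier differs though the reaction energy does not.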